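In `[nH:7]1c2c(c(cn2-c2ccc(S(=O)(=O)Nc3ncccc3)cc2)-c2ccccc2)c(n[c:3]1=[S:2])N.[OH2:4]>>[SH:2][c:3]1[n:7]c2c(c(-c3ccccc3)cn2-c2ccc(cc2)S(Nc2ccccn2)(=O)=O)c(N)n1.[OH2:4]`, the bonds S2-H4 and H7-O4 have to form, while N7-H7 and H4-O4 have to break. What happens here is a proton shift from a nitrogen to the sulfur of the thiocarbonyl group beside it, with water carrying the proton. The substrate is built on a six-membered ring fused to a five-membered ring. The six-membered ring bears an amino group. The five-membered ring bears a phenyl group and, on its nitrogen, a benzene ring with a sulfonamide group that carries a pyridine ring. C3 is bonded to N7 and to a second ring nitrogen, and it carries S2. N7 bears H7. In the substrate, S2 is double-bonded to C3; in the product, C3-S2 falls to a single bond. The water brings O4 and H4, and in the product O4 holds the former H7 in place of H4.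

For the bonds that break, the optimised structures have N7-H7 measuring 1.03 Å at the path's reactant end and H4-O4 measuring 0.98 Å in the path's first minimum. For the bonds that form, they have S2-H4 measuring 1.34 Å at the path's end and H7-O4 measuring 0.97 Å in the path's last minimum. At the saddle point, does H7 stand closer to N7 or to O4? Around H7, the computed structure has N7-H7 of length 1.57 Å at the saddle point and H7-O4 measuring 1.05 Å at the saddle. Does H4 stand closer to O4 or to S2? Around H4, the same structure has H4-O4 measuring 1.11 Å in the transition state and S2-H4 measuring 1.81 Å in the transition state.

A second measure comes next: GFN2-xTB yielded the Wiberg bond orders. Between N7 and O4, the calculation assigns an N7-H7 bond order of 0.17 at the saddle and an H7-O4 bond order of 0.68. Between O4 and S2, it assigns an H4-O4 bond order of 0.60 and an S2-H4 bond order of 0.27. The thiocarbonyl group shows a C3-S2 bond order of 1.23.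

What is the barrier, and where does the step lie in energy? Both geometries and energies were taken from the neural network potential OrbMol v2. The potential mimics ωB97M-V with def2-TZVPD. A small network taught on related steps at the potential's target DFT level corrected each electronic energy. For the energies, barriers count from the partners' complex, in gas-phase electronic energy. The step has an activation barrier of 12.7 kcal/mol. For the overall change, the calculation places a -3.1 kcal/mol reaction energy between the path's two minima, with the products together as one complex. The start is one located arrangement of the partners, in one conformer, which need not be the lowest. The electronic energies hold no zero-point energy, and a hydrogen moves in this step. The drawing leaves out a hydrogen bond from a hydroxyl hydrogen that stays on its atom to a ring nitrogen, present at all three points. The saddle point lies below the separated partners.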